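`CO[C@H:1]([CH2:8][CH:5]=[CH2:7])[C:2](OC)=[CH2:6]`

We have two methoxy groups on this frame, one on C1 and one on C2, and the reaction as drawn is `CO[C@H:1]([CH2:8][CH:5]=[CH2:7])[C:2](OC)=[CH2:6]>>CO/[CH:1]=[C:2](\OC)[CH2:6][CH2:7][CH:5]=[CH2:8]`. C1 also carries C8, and C8 is bonded to C5, which is double-bonded to C7. C2 is double-bonded to C6, a methylene end. Reading across the arrow, C7-C6 forms and C8-C1 breaks. C5-C8 rises to a double bond and C1-C2 rises to a double bond, while C7-C5 drops to a single bond and C2-C6 drops to a single bond.

As drawn, from left to right, this step is a Cope rearrangement.

At the transition state the reacting atoms form a ring of six atoms, and that ring is a boat. From the structures one would expect the methoxy group on C1 to weaken the breaking bond and lower the barrier. The methoxy group on C2 should help as well. The forecaster reasoned that the boat would carry a penalty against these gains. The forecaster also reasoned that the substituted double bond bearing both methoxy groups would make the product the more stable side. The step should then release energy.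

To put numbers on the climb, unless the sentence names something else, read every energy as electronic energy at ωB97M-V/def2-TZVP on geometries from B3LYP-D3(BJ)/def2-SVP in the gas phase and every barrier as measured from the reactant at its lowest located minimum. The calculation places the saddle point at a 51.4 kcal/mol barrier in electronic energy above the reactant at its lowest located minimum at ωB97M-V/def2-TZVP//B3LYP-D3(BJ)/def2-SVP in the gas phase. The blind forecast of 36.0 kcal/mol for the barrier in electronic energy above the reactant at its lowest located minimum at ωB97M-V/def2-TZVP//B3LYP-D3(BJ)/def2-SVP in the gas phase proved 15.4 kcal/mol too low.

Now we walk through the kinds of energy, starting from that bare electronic value. With zero-point energy included, we arrive at a 50.1 kcal/mol barrier in electronic energy with zero-point energy above the reactant at its lowest located minimum at ωB97M-V/def2-TZVP//B3LYP-D3(BJ)/def2-SVP in the gas phase. Enthalpy gives a 49.7 kcal/mol barrier in enthalpy above the reactant at its lowest located minimum at ωB97M-V/def2-TZVP//B3LYP-D3(BJ)/def2-SVP in the gas phase.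

The next quantity is the one that enters a rate: the cost of reaching the saddle point with the thermal and entropy terms counted in. Moving on to free energy, the saddle point stands at a 51.3 kcal/mol barrier in free energy (harmonic, 1 atm) above the reactant at its lowest located minimum at ωB97M-V/def2-TZVP//B3LYP-D3(BJ)/def2-SVP in the gas phase. Giving the low modes their own treatment, we write a 50.9 kcal/mol barrier in free energy (low modes after Grimme, 1 atm) above the reactant at its lowest located minimum at ωB97M-V/def2-TZVP//B3LYP-D3(BJ)/def2-SVP in the gas phase. For the final change, the standard state, we have a 50.9 kcal/mol barrier in free energy (low modes after Grimme, 1 M) above the reactant at its lowest located minimum at ωB97M-V/def2-TZVP//B3LYP-D3(BJ)/def2-SVP in the gas phase.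

Where does the step lead? The path ends at a 0.7 kcal/mol reaction energy in electronic energy between the minima at the two ends of the path at ωB97M-V/def2-TZVP//B3LYP-D3(BJ)/def2-SVP in the gas phase. We also have a -0.7 kcal/mol reaction energy in electronic energy between the minima at the two ends of the path at B3LYP-D3(BJ)/def2-SVP in the gas phase. Next comes a 5.9 kcal/mol reaction energy in electronic energy between the reactant and the product, each at its lowest located minimum at ωB97M-V/def2-TZVP//B3LYP-D3(BJ)/def2-SVP in the gas phase. The blind forecast of -7.0 kcal/mol for the reaction energy in electronic energy between the reactant and the product, each at its lowest located minimum at ωB97M-V/def2-TZVP//B3LYP-D3(BJ)/def2-SVP in the gas phase proved 12.9 kcal/mol too low.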